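`Br[c:8]1nc[cH:6][n:2][n:9]1.C[Si](C)(C)C[C:3]#[CH:5]`

The bonds to be made are C8-C5 and C6-C3, and the bonds to be broken are C8-N9 and N2-C6, in the step `Br[c:8]1nc[cH:6][n:2][n:9]1.C[Si](C)(C)C[C:3]#[CH:5]>>C[Si](C)(C)C[c:3]1[cH:6]cn[c:8](Br)[cH:5]1.[N:2]#[N:9]`. The step drawn here, read from left to right, is a Diels-Alder reaction of a triazine or pyridazine with an alkyne in which dinitrogen leaves in the same kinetic step. From the saddle point the path followed at this level leads down to the aromatic ring and dinitrogen and passes the bicyclic adduct's geometry without stopping at a minimum.

What is each molecule? One reactant is a six-membered triazine ring. N2 and N9 are neighbours in it, C8 stands next to N9 and bears the bromine, and C6 stands next to N2 and bears a hydrogen. The third ring nitrogen stands between C8 and an unlabelled ring carbon, which links to C6. The other reactant is a terminal alkyne, with C5-C3 as its triple bond. C5 bears a hydrogen, and C3 bears a methylene group that carries the trimethylsilyl group.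

Which ends meet? C8 and C6 stand opposite each other across the triazine ring. The bromine-bearing C8 meets the alkyne end with the hydrogen, and C6 meets the end with the methylene group.

What is new in the product? It has a six-membered pyridine ring, with C3 and C5 as ring members. C8 now bears the bromine and is bonded to the ring nitrogen and C5. C3 bears the methylene group. N2 and N9 leave as dinitrogen.

Both barriers count from the separated molecules, at B3LYP-D3(BJ)/def2-SVP in the gas phase, with geometries and harmonic frequencies of that level; in this class two molecules meet at the saddle point. Zero-point energy is what a molecule's vibrations keep at absolute zero; a barrier takes in its change from starting point to saddle point. For this step the calculation gives 18.1 kcal/mol in electronic energy and 19.1 kcal/mol with zero-point energy: its correction is +1.0 kcal/mol. Counted over 296 of the class's steps, the correction has a median of +0.8 kcal/mol; the middle four fifths reach from +0.5 kcal/mol to +1.1 kcal/mol; the step told here lies inside that range. For a further step of the class: its electronic barrier plus 0.8 kcal/mol, margin 0.3 kcal/mol: enough in at least four of five counted steps. The rule's answer for this step is 18.9 kcal/mol, the calculated barrier 19.1 kcal/mol; they part by 0.2 kcal/mol: inside the margin.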